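Two molecules stand on the left of the arrow, one with an amino group and a hydroxyl group on a single reacting carbon, the other with an amino group on a reacting carbon: `N[C:9](O)=[CH2:5].C[CH2:8][CH2:6]N>>C/[CH:8]=[CH:6]/N.N[CH:9](O)[CH3:5]`. The steps of one class all share one pattern of changing bonds between the same elements; in this step two carbon-hydrogen bonds form, two carbon-hydrogen bonds break, a carbon-carbon single bond becomes a double bond and a carbon-carbon double bond becomes a single bond; the members are steps that start from two molecules, taken from a public data set and computed anew. Of a structure only the changing bonds, and which of them have an atom in common, decide on membership; 10 non-hydrogen atoms is the largest member's size.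

The first molecule is a two-carbon alkene. Its C9 carries the amino group and the hydroxyl group, and its C5 is a methylene end with two hydrogens. The second molecule is a straight chain of three carbons with an amino group at one end. C6 is the carbon that bears that amino group, and it has two hydrogens, one of them named H6. C8 is the middle carbon of the chain, joined to C6 and to the methyl group, and it also has two hydrogens, one of them named H8. H8 pairs with C9: H8-C8 breaks and C9-H8 forms. H6 pairs with C5: H6-C6 breaks and C5-H6 forms. C6-C8 rises to a double bond, and C9-C5 drops to a single bond. At the saddle point the reacting atoms form a ring of six atoms, made up of C9, C5, H6, C6, C8 and H8. One product has the new double bond, with one hydrogen on each of its carbons and the methyl and amino groups trans across it as drawn. In the other product, C9 bears a new hydrogen beside its amino and hydroxyl groups, and C5 is now a methyl group.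

In this class two molecules meet at the saddle point; level, geometries and harmonic frequencies: B3LYP-D3(BJ)/def2-SVP; ideal gases, 298.15 K, 1 atm each; barriers count from the separated molecules. From electronic to Gibbs free energy a barrier adds three changes: zero-point energy, thermal enthalpy, and entropy times minus the temperature. This step's barrier goes from 51.1 kcal/mol in electronic energy to 59.5 kcal/mol in free energy: by +8.4 kcal/mol. The entropy term alone comes to +12.4 kcal/mol: at the saddle point two molecules move as one unit, and free motion has turned into vibration. Counted over 74 of the class's steps, the correction has a median of +8.1 kcal/mol; the middle four fifths reach from +7.2 kcal/mol to +9.0 kcal/mol; the step told here lies inside that range. Adding 8.1 kcal/mol to the electronic barrier of each of these steps gave the one in free energy to within 0.9 kcal/mol in at least four cases in five: the margin to keep. On this step the rule predicts 59.2 kcal/mol, the calculation finds 59.5 kcal/mol, 0.3 kcal/mol away, inside the margin. B3LYP-D3(BJ)/def2-SVP puts this step's electronic barrier too low: on the same geometries ωB97M-V/def2-TZVP gives 61.3 kcal/mol.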